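`CC(C)O[C@@H:4]([CH:1]=[CH2:2])[O:9][C:8](C(F)(F)F)=[NH:5]`

A: Two groups sit on the reacting atoms: an isopropoxy group on C4 and a trifluoromethyl group on C8, with C1 and C2 as the vinyl carbons on C4, as drawn in `CC(C)O[C@@H:4]([CH:1]=[CH2:2])[O:9][C:8](C(F)(F)F)=[NH:5]>>CC(C)O/[CH:4]=[CH:1]\[CH2:2][NH:5][C:8](C(F)(F)F)=[O:9]`.

B: What must change?

A: N5-C2 forms and O9-C4 breaks. C8-O9 and C4-C1 each rise to a double bond, while N5-C8 and C1-C2 each drop to a single bond. The step drawn here, read from left to right, is a [3,3]-sigmatropic rearrangement of an allylic imidate to an amide (the Overman type).

B: What shape does the ring take?

A: The reacting atoms form a ring of six atoms, a chair at the saddle point.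

B: How high would one expect the barrier to be from the structures alone?

A: The forecaster reasoned that the isopropoxy oxygen would support C4 with its lone pair as the bond to O9 breaks. The forecaster pictured a transition state with considerable ionic character. It reasoned that the trifluoromethyl group would pull electron density from C8 and make O9 a better leaving partner. Both effects should lower the barrier below that of a plain allylic imidate.

B: And the driving force?

A: The forecaster judged that an amide would be much the more stable arrangement, and it expected a clearly downhill step. It thought the oxygen of the new enol ether would conjugate with C4-C1.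

B: Then fix the terms for the energies.

A: Unless something else is named, barriers are counted from the reactant at its lowest located minimum and given in electronic energy, in the gas phase, at ωB97M-V/def2-TZVP//B3LYP-D3(BJ)/def2-SVP. The calculation gives a 27.5 kcal/mol barrier in electronic energy above the reactant at its lowest located minimum at ωB97M-V/def2-TZVP//B3LYP-D3(BJ)/def2-SVP in the gas phase. As to the height, the blind forecast of 23.0 kcal/mol for the barrier in electronic energy above the reactant at its lowest located minimum at ωB97M-V/def2-TZVP//B3LYP-D3(BJ)/def2-SVP in the gas phase was 4.5 kcal/mol too low.

B: What is the first correction to the bare electronic energy?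

A: Zero-point energy is the vibrational energy that a molecule keeps even at absolute zero. Its inclusion leaves a 26.4 kcal/mol barrier in electronic energy with zero-point energy above the reactant at its lowest located minimum at ωB97M-V/def2-TZVP//B3LYP-D3(BJ)/def2-SVP in the gas phase.

B: And enthalpy?

A: That kind of energy yields a 26.2 kcal/mol barrier in enthalpy above the reactant at its lowest located minimum at ωB97M-V/def2-TZVP//B3LYP-D3(BJ)/def2-SVP in the gas phase.

B: Free energy?

A: The saddle point stands at a 27.1 kcal/mol barrier in free energy (harmonic, 1 atm) above the reactant at its lowest located minimum at ωB97M-V/def2-TZVP//B3LYP-D3(BJ)/def2-SVP in the gas phase.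

B: What about the low modes and the standard state?

A: With both changed, the calculation has a 26.8 kcal/mol barrier in free energy (low modes after Grimme, 1 M) above the reactant at its lowest located minimum at ωB97M-V/def2-TZVP//B3LYP-D3(BJ)/def2-SVP in the gas phase.

B: Now keep the geometries and vary the level.

A: One set of structures, the saddle point and the minima on both sides as optimised at B3LYP-D3(BJ)/def2-SVP, gives a barrier in electronic energy above the reactant at its lowest located minimum in the gas phase of 22.7 kcal/mol at B3LYP-D3(BJ)/def2-SVP, 21.4 kcal/mol at B3LYP-D3(BJ)/6-31G(d), 30.2 kcal/mol at M06-2X/def2-TZVP, 27.0 kcal/mol at PBE0-D3(BJ)/def2-SVP and 27.5 kcal/mol at ωB97M-V/def2-TZVP.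

B: And with a continuum around the molecule?

A: The barrier, counted from the reactant at its lowest located minimum, falls by 1.9 kcal/mol on the way from the gas phase into the SMD (solvation model based on density) continuum model of toluene, at B3LYP-D3(BJ)/def2-SVP, in electronic energy. The barrier, counted from the reactant at its lowest located minimum, falls by 3.4 kcal/mol on the way from the gas phase into the SMD (solvation model based on density) continuum model of acetonitrile, at B3LYP-D3(BJ)/def2-SVP, in electronic energy.

B: Where does the step lead?

A: The path has a reaction energy of -18.2 kcal/mol in electronic energy between the minima at the two ends of the path at ωB97M-V/def2-TZVP//B3LYP-D3(BJ)/def2-SVP in the gas phase. The reaction has a reaction energy of -17.2 kcal/mol in electronic energy between the reactant and the product, each at its lowest located minimum at ωB97M-V/def2-TZVP//B3LYP-D3(BJ)/def2-SVP in the gas phase. The blind forecast of -18.0 kcal/mol for the reaction energy in electronic energy between the reactant and the product, each at its lowest located minimum at ωB97M-V/def2-TZVP//B3LYP-D3(BJ)/def2-SVP in the gas phase was 0.8 kcal/mol too low, which counts as a hit.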